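The forecaster had the drawn structures of the two molecules and of the product, the bonds that change, and the level and medium of the calculation. It had no energy, no length and no charge. The reaction is `C[C:4](O)=[O:1].C[C:8](C)=[CH2:7]>>C[C:4]1(O)[O:1][C:8](C)(C)[CH2:7]1`, and partner A is `[CH2:7]=[C:8](C)C`, which bears C7 and C8, and partner B is `C[C:4](=[O:1])O`, which bears O1 and C4.

What must happen can be read off the drawing. C4-C7 forms and O1-C8 forms, so a ring closes in the product, an oxetane of three carbon atoms and one oxygen atom. C8 bears two methyl groups and C7 is a methylene end. C4 bears a methyl group and a hydroxyl group.

How high should the barrier be? The forecaster reasoned that a thermal union of two pi systems into a small ring is electronically unfavourable. It expected a barrier above the range of ordinary pericyclic additions, with no catalyst at hand to help.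

How long should the two new bonds be at the saddle point? The forecaster thought that the methyl groups would let C8 carry positive charge and that C7 would be the nucleophilic end of the alkene. It reasoned that C4 would be the electrophilic end of the carbonyl group, though dampened by the hydroxyl group. The carbon-carbon contact was therefore expected to be the shorter of the two, and the oxygen was expected to stand at a clearly longer distance from C8.

Where on the path should the saddle point lie? The forecaster argued that one advanced bond and one beginning bond would average out, so that the transition state should be central.

Now the calculation, beginning with geometry. The reacting atoms form a ring of four atoms at the saddle point. The optimised structure has C4-C7 measuring 1.93 Å at the transition state, against C4-C7 measuring 1.55 Å at the product end of the path. For this carbon-carbon contact, the blind forecast of 2.05 Å for C4-C7 at the transition state is 0.12 Å longer than the calculated value and counts as a hit.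

The other new bond comes next. The same structure shows O1-C8 measuring 2.06 Å, and the ring ends with O1-C8 measuring 1.46 Å at the product end of the path. The blind forecast of 2.45 Å for O1-C8 at the transition state is 0.39 Å longer than the calculated value.

How far have the bonds come in electronic terms? One convention is needed here: charges are IAO charges and bond orders are Wiberg bond orders in the IAO basis, at B3LYP-D3(BJ)/def2-SVP. By this count C4-C7 has made 50% of its change in bond order at the transition state, while O1-C8 has made 27% of its change in bond order. In the mean, the two forming bonds have made 38% of their change in bond order on average. On the place of the saddle point along the path, the blind forecast that the transition state would be central does not hold: the saddle point is early.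

What moves between the two molecules? In the computed structure partner A has given up 0.25 e of charge at the transition state. On C8 the analysis finds a charge of 0.05 e on C8 at the reactant end of the path and a charge of 0.28 e on C8 at the transition state; on O1 it finds a charge of -0.47 e on O1 at the reactant end of the path and a charge of -0.65 e on O1 at the transition state.

The energy remains. As to conventions, what follows is electronic energy at ωB97M-V/def2-TZVP on geometries from B3LYP-D3(BJ)/def2-SVP in the gas phase wherever nothing else is named, with each barrier counted from the complex of the two partners. Bending the two molecules into the shape of the saddle point has its price, and the electronic distortion energy of partner A at B3LYP-D3(BJ)/def2-SVP in the gas phase, 12.5 kcal/mol, is smaller than that of partner B, 26.4 kcal/mol. The ring closure itself comes with a reaction energy of 7.4 kcal/mol in electronic energy between the minima at the two ends of the path at ωB97M-V/def2-TZVP//B3LYP-D3(BJ)/def2-SVP in the gas phase. The climb to the saddle point comes out as a 58.1 kcal/mol barrier in electronic energy above the complex of the two partners at ωB97M-V/def2-TZVP//B3LYP-D3(BJ)/def2-SVP in the gas phase. Set against that figure, the blind forecast of 52.0 kcal/mol for the barrier in electronic energy above the complex of the two partners at ωB97M-V/def2-TZVP//B3LYP-D3(BJ)/def2-SVP in the gas phase lies 6.1 kcal/mol under the calculated value.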